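`[CH:5]#[N+:4][CH2-:8].C/[CH:6]=[CH:1]/C(F)(F)F>>C[C@H:6]1[CH2:8][N:4]=[CH:5][C@@H:1]1C(F)(F)F`

`[CH:5]#[N+:4][CH2-:8].C/[CH:1]=[CH:6]/C>>C[C@@H:1]1[CH:5]=[N:4][CH2:8][C@H:6]1C`

Taken from left to right as drawn, each of the two reactions is a 1,3-dipolar cycloaddition of a nitrile ylide to an alkene.

The trifluoromethyl member and the methyl member start from one and the same nitrile ylide, a three-atom chain that runs from the terminal carbon C5 through N4 to the methylene end C8, with a positive formal charge on N4 and a negative one on C8. On the left-hand side of each reaction, this ylide stands beside an open-chain alkene whose double bond joins C1 and C6, and C6 carries a methyl group. The right-hand side of each reaction is a single molecule, a five-membered ring that holds one nitrogen. Its ring atoms run in the order C1, C5, N4, C8, C6, and C6 closes back onto C1. Two bonds form in each reaction: C5-C1 and C8-C6. C1-C6 drops to a single bond. The carbon-nitrogen triple bond of the ylide appears as a carbon-nitrogen double bond in the ring, and the formal charges are gone. The one group that is changed sits on C1: a trifluoromethyl group in the trifluoromethyl member, a methyl group in the methyl member. On the left-hand side, C1 is an alkene carbon; on the right-hand side, it is the ring carbon bonded to C5 and C6. On both sides, the group stands directly on an atom whose bonds change.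

Right-hand side less left-hand side, taken between the separate, relaxed molecules of the two sides: that is either member's reaction energy; reactants and products keep the structures optimised at B3LYP-D3(BJ)/def2-SVP, where their harmonic frequencies are computed as well; reaction energies are ranked with their signs, the more negative being the lower, and not ranked at 1.0 kcal/mol or less apart; the level B3LYP-D3(BJ)/def2-SVP and the gas phase are common to the four reaction energies; a molecule's zero-point-corrected energy takes in, beside the electronic energy, the energy that its harmonic vibrations keep at absolute zero.

In electronic energy, -71.2 kcal/mol is computed as the reaction energy of the trifluoromethyl member, -68.7 kcal/mol as that of the methyl member: a difference of 2.5 kcal/mol, and the trifluoromethyl member lies lower.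

In the zero-point-corrected energy the trifluoromethyl member shows a reaction energy of -64.6 kcal/mol, the methyl member one of -62.0 kcal/mol, so that the trifluoromethyl member lies 2.6 kcal/mol lower.

On paper, the methyl member's reaction forwards and the trifluoromethyl member's backwards add up to an exchange, whose energy is the methyl member's reaction energy less the trifluoromethyl member's.

The step from electronic energy to the zero-point-corrected energy changes the reaction energy of the trifluoromethyl member by +6.6 kcal/mol and that of the methyl member by +6.7 kcal/mol: the difference goes from +2.5 kcal/mol to +2.6 kcal/mol, a change of 0.1 kcal/mol.

In this class, where 328 pairs of 315 reactions are counted, the median shift of a reaction energy is 6.1 kcal/mol in size, the median change of a difference 0.2 kcal/mol; eight in ten differences change by 0.4 kcal/mol or less; a lower member can be named in electronic energy in 225 pairs: in the zero-point-corrected energy the same member is lower in 219, the other in none, and the call is too close in 6; this pair is one of the pairs counted for the class.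

In the case of one more pair from this class, the difference in the zero-point-corrected energy can be put equal to the one in electronic energy, a rule that is off by 0.4 kcal/mol or less eight times out of ten; of the 225 ranked pairs the ranking survives in 219; single reaction energies are shifted at least twice as much, 6.1 kcal/mol against 0.2 kcal/mol in the median; whether the harmonic treatment is right in itself, these counts do not say.

Carried over unchanged, this pair's difference would be off by 0.1 kcal/mol, within the 0.4 kcal/mol allowed; and the trifluoromethyl member keeps the lower reaction energy from electronic energy to the zero-point-corrected energy.

How often such an estimate holds was counted on some computed cases of the class; for further cases it may hold less often.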